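Look at `C=[CH2:4].C=[C:5](N)[NH2:3]>>C=[CH:4][C:5](=C)N.[NH3:3]`: two amino groups sit on C5, one of them holding N3, while C4 carries two hydrogens, H4 among them, and a double bond to a methylene end. A class here gathers steps in which the same bonds change; in this step a carbon-carbon bond forms, a hydrogen-nitrogen bond forms, a carbon-hydrogen bond breaks and a carbon-nitrogen bond breaks; its fellow members are steps that start from two molecules, from a public data set, recomputed here. For the class it counts which bonds change and which of them share an atom, nothing else in the molecules; no member has more than 10 non-hydrogen atoms. What are the two molecules? The one holding C4 is ethene. The one holding C5 is a diaminoethene, with C5 doubly bonded to a methylene end of its own. Which bonds change, and between which atoms? At C4, C4-H4 breaks, and at N3, N3-H4 forms. At C5, C5-N3 breaks, and C5-C4 forms, the new carbon-carbon link. Each of C4, C5, N3 and H4 stands in two of these four bonds. What do they make at the saddle point? A ring of four atoms. And what is new in the products? You get an aminobutadiene: C4 now bears C5 in place of H4, and C5 now bears C4 in place of N3, next to its one amino group and its methylene end. N3, now bearing the former H4, is the nitrogen of ammonia. The two barriers are taken from the separated molecules; one level serves throughout, B3LYP-D3(BJ)/def2-SVP in the gas phase, for geometries and harmonic frequencies too; in this class two molecules meet at the saddle point. At absolute zero the vibrations still hold energy, the zero-point energy; its change up to the saddle point corrects the electronic barrier. The electronic barrier of this step, 78.0 kcal/mol, becomes 77.1 kcal/mol with zero-point energy: the correction amounts to -0.9 kcal/mol. Counted over 130 of the class's steps, the correction has a median of -1.6 kcal/mol; the middle four fifths reach from -2.6 kcal/mol to -0.4 kcal/mol; the step told here lies inside that range. For a further step of the class: its electronic barrier less 1.6 kcal/mol, margin 1.2 kcal/mol: enough in at least four of five counted steps. Here: 78.0 kcal/mol less 1.6 kcal/mol leaves 76.4 kcal/mol, against 77.1 kcal/mol computed: 0.7 kcal/mol apart, inside the margin.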